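Groups at the reacting atoms, read off `C[C:7](C)([NH:9][NH2:5])[CH3:8]>>[H]/[N:5]=[NH+:9]\[C-:7](C)C.[CH4:8]`: on the left stands tert-butylhydrazine. Its quaternary carbon C7 bears three methyl groups and the nitrogen N9. Of those methyl groups the drawing singles out C8, a carbon with three hydrogens; the other two carry no label. N9 bears one hydrogen and the terminal nitrogen N5, and N5 bears two hydrogens, one of them H5. The class of this step gathers steps that start from one molecule, drawn from a public data set and recomputed at one level, in each of which, as here, a carbon-hydrogen bond forms, a carbon-carbon bond breaks, a hydrogen-nitrogen bond breaks and a nitrogen-nitrogen single bond becomes a double bond. For the class it counts which bonds change and which of them share an atom, nothing else in the molecule; no member has more than 10 non-hydrogen atoms. Counted along the drawn bonds, H5 stands four bonds from C8. In the step, N5-H5 breaks and C8-H5 forms, so H5 passes from nitrogen to carbon. C7-C8 breaks in the same step, which takes the C8 methyl group off the quaternary carbon. With H5 as its fourth hydrogen, C8 is the carbon of methane, one of the two products. What is new in the other product: N5 and N9 are joined by a double bond, N5 carries one hydrogen, N9 carries one hydrogen and a formal plus charge, and C7, with two methyl groups, carries a formal minus charge. The reactant has no formal charge anywhere, and the plus and the minus of the product sit on neighbouring atoms. B3LYP-D3(BJ)/def2-SVP for energies, geometries and harmonic frequencies alike, an ideal gas at 298.15 K and 1 atm; in this class one molecule passes through the saddle point, and barriers count from the minimum at the reactant end of the path. To the electronic barrier are added the changes in zero-point energy and thermal enthalpy and the entropy term, which is minus the temperature times the change in entropy. A correction of -5.8 kcal/mol leads from this step's barrier of 65.6 kcal/mol in electronic energy to 59.8 kcal/mol in free energy. -0.9 kcal/mol is the entropy term by itself: translation and nearly all rotation of the single molecule carry through to the saddle point unchanged. Among 51 steps of this class the correction runs from -6.5 kcal/mol to -4.6 kcal/mol in four cases of five, with -5.5 kcal/mol as its median; the step told here lies inside that range. The rule to carry over: electronic barrier less 5.5 kcal/mol gives the barrier in free energy, within 1.0 kcal/mol for at least four in five counted steps. Here: 65.6 kcal/mol less 5.5 kcal/mol leaves 60.1 kcal/mol, against 59.8 kcal/mol computed: 0.3 kcal/mol apart, inside the margin. With the geometries unchanged, a better level, ωB97M-V/def2-TZVP, gives this step an electronic barrier of 73.2 kcal/mol.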